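`C[C:8](=[CH2:5])/[CH:6]=[CH:2]/COC/[CH:3]=[CH:9]/Cl`

We have two bonds to make, C5-C9 and C2-C3, in this step: `C[C:8](=[CH2:5])/[CH:6]=[CH:2]/COC/[CH:3]=[CH:9]/Cl>>C[C:8]1=[CH:6][C@H:2]2COC[C@@H:3]2[C@@H:9](Cl)[CH2:5]1`. As drawn, from left to right, this step is an intramolecular Diels-Alder reaction. Look at what else the drawing asks of us. C5-C8 drops to a single bond, C6-C2 drops to a single bond, C9-C3 drops to a single bond, and C8-C6 rises to a double bond. The methyl group stands on C8 and the chlorine on C9. The product carries a six-membered carbocycle fused to a five-membered ring that holds the oxygen.

The saddle point and the minima on both sides are optimised at B3LYP-D3(BJ)/def2-SVP, and every other level we use is a single point on those geometries. At that saddle point the ring fusion at C2-C3 is trans. So we put two questions on the board. How high does the saddle point stand at the level of its own geometry? What do the other levels give for the same saddle point?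

We fix our convention now: unless something else is named, barriers are counted from the reactant at its lowest located minimum and given in electronic energy, in the gas phase, at B3LYP-D3(BJ)/def2-SVP. On that footing the step has a barrier that comes to 25.3 kcal/mol above the reactant at its lowest located minimum, in electronic energy at B3LYP-D3(BJ)/def2-SVP in the gas phase. We stay on the same basis set and take the neighbouring level, which gives a barrier that comes to 32.8 kcal/mol above the reactant at its lowest located minimum, in electronic energy at B3LYP/def2-SVP//B3LYP-D3(BJ)/def2-SVP in the gas phase. Next we change the basis set and find a barrier that comes to 28.0 kcal/mol above the reactant at its lowest located minimum, in electronic energy at B3LYP-D3(BJ)/def2-TZVP//B3LYP-D3(BJ)/def2-SVP in the gas phase. Then we change functional and have a barrier that comes to 30.8 kcal/mol above the reactant at its lowest located minimum, in electronic energy at M06-2X/def2-TZVP//B3LYP-D3(BJ)/def2-SVP in the gas phase. One more functional brings a barrier that comes to 30.4 kcal/mol above the reactant at its lowest located minimum, in electronic energy at ωB97M-V/def2-TZVP//B3LYP-D3(BJ)/def2-SVP in the gas phase.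

Now we turn to the two ends of the path. We begin with a reaction energy of -36.2 kcal/mol between the reactant and the product, each at its lowest located minimum, in electronic energy at B3LYP-D3(BJ)/def2-SVP in the gas phase. Its neighbour on the same basis set has a reaction energy of -30.6 kcal/mol between the reactant and the product, each at its lowest located minimum, in electronic energy at B3LYP/def2-SVP//B3LYP-D3(BJ)/def2-SVP in the gas phase. With the other basis set we write down a reaction energy of -30.5 kcal/mol between the reactant and the product, each at its lowest located minimum, in electronic energy at B3LYP-D3(BJ)/def2-TZVP//B3LYP-D3(BJ)/def2-SVP in the gas phase. The next functional gives a reaction energy of -35.8 kcal/mol between the reactant and the product, each at its lowest located minimum, in electronic energy at M06-2X/def2-TZVP//B3LYP-D3(BJ)/def2-SVP in the gas phase. The remaining one gives a reaction energy of -39.5 kcal/mol between the reactant and the product, each at its lowest located minimum, in electronic energy at ωB97M-V/def2-TZVP//B3LYP-D3(BJ)/def2-SVP in the gas phase.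

Now we go back to the saddle point and take the shifts in the same order. At B3LYP-D3(BJ)/def2-SVP, in electronic energy, the D3(BJ) dispersion term lowers the barrier, counted from the reactant at its lowest located minimum, by 7.5 kcal/mol. For the basis set, in electronic energy in the gas phase, the change from B3LYP-D3(BJ)/def2-SVP to B3LYP-D3(BJ)/def2-TZVP//B3LYP-D3(BJ)/def2-SVP raises the barrier, counted from the reactant at its lowest located minimum, by 2.7 kcal/mol. For the next functional, in electronic energy in the gas phase, the change from B3LYP-D3(BJ)/def2-SVP to M06-2X/def2-TZVP//B3LYP-D3(BJ)/def2-SVP raises the barrier, counted from the reactant at its lowest located minimum, by 5.5 kcal/mol. And for the remaining one, in electronic energy in the gas phase, the change from B3LYP-D3(BJ)/def2-SVP to ωB97M-V/def2-TZVP//B3LYP-D3(BJ)/def2-SVP raises the barrier, counted from the reactant at its lowest located minimum, by 5.1 kcal/mol.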